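Look at the groups on and next to the reacting atoms in this reaction: `[CH2:9]=[S+:4][O-:6].C[C:2]#[C:8]c1ncco1>>C[C:2]1=[C:8](c2ncco2)[CH2:9][S:4][O:6]1`. The step drawn here, read from left to right, is a 1,3-dipolar cycloaddition of a sulfine (a thiocarbonyl oxide) to an alkyne.

What sits on each reacting atom? In the sulfine `[CH2:9]=[S+:4][O-:6]`, the carbon C9 is a bare methylene end, with two hydrogens and a double bond to S4. S4 carries a formal positive charge and is bonded to O6, which carries a formal negative charge. The sulfine thus offers you a chain of three atoms, C9, S4 and O6, with a carbon at one end and an oxygen at the other.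

Now the alkyne `C[C:2]#[C:8]c1ncco1`. Its triple bond joins C2 and C8, and the two carbons bear different groups. C2 carries a methyl group. C8 carries an oxazole ring, attached through the ring carbon that stands between the ring nitrogen and the ring oxygen. That ring has five atoms, and none of its bonds changes in this step.

Which end of the chain meets which end of the alkyne? C9 meets C8, the carbon with the oxazole ring, and O6 meets C2, the carbon with the methyl group. C9-C8 forms and O6-C2 forms, both as single bonds. C9-S4 drops to a single bond. C8-C2, a triple bond in the alkyne, is a double bond in the product.

What do you get? The product is `C[C:2]1=[C:8](c2ncco2)[CH2:9][S:4][O:6]1`, with a new ring of five atoms: C2, C8, C9, S4 and O6. Neither S4 nor O6 carries a formal charge now. C9 is a methylene group between S4 and C8, C8 bears the oxazole ring, and C2 bears the methyl group and O6.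

Geometries from B3LYP-D3(BJ)/def2-SVP; on them electronic energies in the gas phase, barriers from the complex of the two partners. This step's barrier is 21.7 kcal/mol at B3LYP/def2-SVP and 18.2 kcal/mol at B3LYP-D3(BJ)/def2-SVP: it moves by -3.5 kcal/mol. Of its class 40 steps are computed alike: for them that move has a median of -2.6 kcal/mol, and eight of ten lie between -4.3 kcal/mol and -1.8 kcal/mol: this step lies inside that span. A next step of this class computed alike: its barrier at B3LYP/def2-SVP plus the class's median, give or take 1.7 kcal/mol, is what to expect at B3LYP-D3(BJ)/def2-SVP: it held in eight of ten or more of these steps. For this step the sum is 19.1 kcal/mol and the barrier at B3LYP-D3(BJ)/def2-SVP 18.2 kcal/mol: 0.9 kcal/mol apart, within the allowance.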